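The thought that comes on seeing `CC[S@@:4](=O)c1ccccc1F.C[C:5](=[O:2])[O:3][OH:7]>>CC[S@@:4](=O)(c1ccccc1F)=[O:7].C[C:5]([OH:2])=[O:3]` is that an oxygen atom passes from one molecule to the other. As drawn, from left to right, this step is an oxidation of a sulfoxide to a sulfone by a peracid. Partner A is `CC[S@@:4](=O)c1ccccc1F`, which bears S4, and partner B is `C[C:5](=[O:2])[O:3][OH:7]`, which bears O2, O3, C5, H7 and O7. In partner A, S4 carries an ethyl group, an oxygen and a benzene ring with a fluorine ortho to the sulfur. In partner B, the peroxide link O7-O3 joins O7, which carries H7, to O3. O3 is joined to C5, which also bears O2 and a methyl group. Read off the drawing, S4-O7 and H7-O2 form, and O7-H7 and O7-O3 break. In the acid fragment, C5-O2 drops to a single bond and O3-C5 rises to a double bond.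

The forecaster pictured S4 attacking O7 as O7-O3 broke and H7 moved across to O2. The forecaster reasoned that the oxygen already on S4 would pull electron density away and would make the sulfur a weaker nucleophile than a plain sulfide. On that account the barrier should stand above the one for a plain sulfide with the same peracid. The ring with its ortho fluorine should raise it slightly further, and the ethyl group should offset a little of that. Since the sulfoxide would be a modest nucleophile, the transition state should sit roughly midway along the path. At that point O7-O3 should be stretched well beyond its normal length, and S4-O7 should still be long and well short of its final value in the sulfone. The forecaster expected the bond orders to change roughly in step, and it judged the position central. The forecaster guessed one figure for the barrier and one for each of these two lengths.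

The calculation takes these questions one at a time, beginning with energy. Unless something else is named, an energy here is an electronic energy at M06-2X/def2-TZVP on geometries from B3LYP-D3(BJ)/def2-SVP in the gas phase, and a barrier is counted from the separated molecules. For the whole step the calculation yields a reaction energy of -67.2 kcal/mol in electronic energy between the separate, relaxed molecules of the two sides at M06-2X/def2-TZVP//B3LYP-D3(BJ)/def2-SVP in the gas phase. The climb to the saddle point is the next question. One figure for it is a barrier in electronic energy above the separated molecules at B3LYP-D3(BJ)/def2-SVP in the gas phase that comes to 9.1 kcal/mol. The companion figure is a barrier in electronic energy above the separated molecules at M06-2X/def2-TZVP//B3LYP-D3(BJ)/def2-SVP in the gas phase that comes to 24.9 kcal/mol. The blind forecast of 18.0 kcal/mol for the barrier in electronic energy above the separated molecules at M06-2X/def2-TZVP//B3LYP-D3(BJ)/def2-SVP in the gas phase lies 6.9 kcal/mol under the calculated value.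

The two molecules can also be examined separately at the saddle point. The electronic distortion energy of partner B at B3LYP-D3(BJ)/def2-SVP in the gas phase, 21.8 kcal/mol, is larger than that of partner A, 7.6 kcal/mol. The same geometry carries an electronic interaction energy of -20.4 kcal/mol between the two distorted partners at the transition state at B3LYP-D3(BJ)/def2-SVP in the gas phase. Among the frontier orbitals, partner A has the HOMO of partner A at -6.1 eV at B3LYP-D3(BJ)/def2-SVP, and partner B has the LUMO of partner B at -0.4 eV at B3LYP-D3(BJ)/def2-SVP. For the two possible pairings, the gap from the HOMO of partner B to the LUMO of partner A at B3LYP-D3(BJ)/def2-SVP, 6.6 eV, is larger than the gap from the HOMO of partner A to the LUMO of partner B at B3LYP-D3(BJ)/def2-SVP, 5.7 eV. One convention applies to everything on electron distribution and bonding from here on: the bond orders are of Wiberg's kind, in the IAO basis and the charges are IAO charges, at B3LYP-D3(BJ)/def2-SVP. As for the flow of charge between the molecules, partner A has given up 0.39 e of charge at the transition state. The atom O3 carries a charge of -0.15 e on O3 at the reactant end of the path and a charge of -0.32 e on O3 at the transition state.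

The geometry comes next, starting with the peroxide link. The optimised structures have O7-O3 at 1.43 Å at the reactant end of the path and O7-O3 at 1.78 Å at the transition state. The forecast of 1.90 Å for O7-O3 is 0.12 Å longer than the calculated value and counts as a hit. The sulfur link has S4-O7 at 1.48 Å at the product end of the path and S4-O7 at 2.16 Å at the transition state. Concerning that bond, the forecast of 2.02 Å for S4-O7 is 0.14 Å shorter than the calculated value and counts as a hit. The hydrogen in transit shows O7-H7 at 0.99 Å at the reactant end of the path and O7-H7 at 1.00 Å at the transition state.

How far has each bond come at the saddle point? For the two bonds that form, the bond order of H7-O2 at the transition state, 0.12, is smaller than that of S4-O7, 0.32. For the two that break, the bond order of O7-O3 at the transition state, 0.53, is smaller than that of O7-H7, 0.74. Expressed as progress, O7-O3 has covered 45% of the way to its product bond order at the transition state. On the sulfur side, S4-O7 has covered 28% of the way to its product bond order. For the bond to hydrogen that breaks, O7-H7 has covered 3% of the way to its product bond order. On average the four forming and breaking bonds stand at 21% of their change in bond order. The spread among these bonds appears as a synchronicity of 0.52 at the transition state. The bond orders are thus further out of step than the forecaster expected. The blind forecast that the transition state would be central does not hold: the transition state is early. M06-2X/def2-TZVP puts this step's barrier too high: on the same geometries ωB97M-V/def2-TZVP gives 21.1 kcal/mol.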